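The groups on the reacting atoms can be read straight from the drawing: `c1c(cccc1C(N(c1c(-c2ccccc2)nn(-c2ccccc2)[c:6]1)C[CH:2]=[CH2:4])=O)C#N>>c1c(-n2nc(c3[c:6]2[CH2:4][CH:2]CN3C(=O)c2cc(C#N)ccc2)-c2ccccc2)cccc1`. C6 is a carbon of a pyrazole ring and bears the radical. Its neighbours are a ring nitrogen carrying a phenyl group and the ring carbon carrying the amide nitrogen. That amide nitrogen also carries a benzoyl group with a cyano substituent and the allyl group, whose alkene carbons are C2 and C4. C4 is the terminal methylene carbon.

Which bonds change? C4-C6 forms and closes the new ring. C4-C2 turns into a single bond, and the product carries its radical on C2. The drawing shows a closure of a six-membered ring by an aryl radical onto an allyl group.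

What should one expect from these structures? The forecaster reasoned that an aryl-type sigma radical would be very reactive because its unpaired electron was not delocalized into the ring. It reasoned that turning the alkene pi bond into a carbon-carbon sigma bond should be strongly exothermic. The transition state should then be early, with a long forming bond and a small intrinsic barrier. The forecaster argued that the tether would have to stretch to bring C4 into position, and that this should raise the barrier above that of a simple intermolecular addition.

How far apart are the atoms at the saddle point? The reactant has C4-C2 measuring 1.32 Å at the reactant end. The optimised transition state has a C4-C6 separation of 2.35 Å at the saddle and a C4-C2 distance of 1.35 Å at the transition state. The product shows C4-C6 measuring 1.49 Å at the path's end and a C4-C2 distance of 1.50 Å at the product end of the path. The blind guess of 2.30 Å for C4-C6 at the saddle is 0.05 Å shorter than the calculated value.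

How high is the step? Counting starts at the path's first minimum, in gas-phase electronic energy. The neural network potential OrbMol v2 provided both geometries and energies. The ring closure faces a 2.5 kcal/mol barrier. The blind forecast of 7.0 kcal/mol for the barrier lies 4.5 kcal/mol over the calculated value. The barrier rests on one starting conformer.

And the energy of the whole step? The calculation returns a -42.4 kcal/mol reaction energy, between the two end minima. The potential stands in for ωB97M-V with def2-TZVPD.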